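Student: What changes, atom by atom, in this reaction: `COC(=O)[c:8]1[n:1][n:5][n:6](COC(C)=O)[n:9]1>>COC(=O)[C:8]#[N+:9][N-:6]COC(C)=O.[N:1]#[N:5]`?

Tutor: Look at the groups on the reacting atoms. C8 carries a methyl ester group through its carbonyl carbon, and N6 carries an acetoxymethyl group through its methylene carbon. As drawn, from left to right, this step is a loss of dinitrogen from a 2-substituted tetrazole to a nitrile imine.

The reactant is a five-membered ring of one carbon and four nitrogens. In it, C8 has N1 and N9 as ring neighbours, and N6 has N5 and N9. N9 stands between the two substituted ring atoms, while N1 and N5 form the adjacent pair on the opposite side. Two ring bonds break: C8-N1 and N6-N5. Each has a substituted atom at one end, and the atoms at the other ends, N1 and N5, carry no group. Those two atoms make up the small product, dinitrogen, drawn with a triple bond between N5 and N1. The other product is an open chain running from C8 through N9 to N6. There, C8-N9 is drawn as a triple bond, N9 bears a formal positive charge, and N6 bears a formal negative charge.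

The barriers told here are electronic energies, all at B3LYP-D3(BJ)/def2-SVP; nothing was optimised in a solvent model: the gas-phase geometries are kept, and the energy in such a model is computed on them as they are; the zero of every barrier is the reactant at its lowest located minimum. This step's barrier stands at 38.0 kcal/mol in the gas phase and at 40.0 kcal/mol in a conductor-like polarizable continuum model of toluene: the change of medium shifts the barrier by +2.0 kcal/mol. Among the steps counted for the class, 274 in all, the same change of medium shifts the barrier by +1.7 kcal/mol in the median, and by +0.6 kcal/mol to +2.0 kcal/mol in eight of ten; this step, itself counted, lies at the upper edge of that span. Turning to a further step of this class, add 1.7 kcal/mol to the value in the gas phase, and the result estimates that step's barrier in the conductor-like model of toluene, the margin being 1.1 kcal/mol, the farthest that the span runs from its median; the margin takes up the spread of the shift: how near a continuum model comes to a real solvent is another matter; at 1.1 kcal/mol the margin is over half of the median's 1.7 kcal/mol: the rule says which way the barrier shifts rather than how far. On the present step 38.0 kcal/mol plus 1.7 kcal/mol comes out at 39.7 kcal/mol, beside 40.0 kcal/mol computed in the conductor-like model of toluene; the gap, 0.3 kcal/mol, lies inside the margin; with nothing added the gap would be 2.0 kcal/mol.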